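On seeing the two structures, the forecaster thought of a cycloaddition in which a three-atom unit would add across a carbon-carbon double bond in one go. The drawn structures show what must happen. Partner A is `[CH:9]#[N+:4][O-:1]`, which bears O1, N4 and C9, and partner B is `C[C:7](C)=[CH:3]Cl`, which bears C3 and C7. The product `C[C:7]1(C)[O:1][N:4]=[CH:9][C@H:3]1Cl` is a five-membered ring: C9-C3 forms, O1-C7 forms, and the chlorine stays on C3 while the two methyl groups stay on C7.

The forecaster reasoned that no bond is cut outright, so the step should release a good deal of energy. It reasoned that the saddle point should therefore come before the new bonds have developed, and it expected an early transition state. On the geometry, the forecaster argued that the carbon end of the three-atom unit should engage the chlorine-bearing carbon more readily. It thought that the two methyl groups on the other alkene carbon would keep the oxygen at a greater distance. The forecaster concluded that the carbon-carbon contact should be the shorter of the two and the oxygen-carbon contact the longer. For the barrier, the forecaster assumed that the unsubstituted parent case would be an easy reaction. It expected the chlorine to make the alkene a somewhat poorer partner for the dipole carbon, and it expected the methyl groups to add a cost at the oxygen end. The forecaster judged that the barrier should sit somewhat above that of the parent case.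

Now to the optimised saddle point, where the reacting atoms form a ring of five atoms. For the carbon-carbon contact the calculation finds C9-C3 at 2.18 Å at the transition state. The forecast of 2.15 Å for C9-C3 was 0.03 Å too short, which counts as a hit. The oxygen end of the same structure has O1-C7 at 2.41 Å. As to that distance, the forecast of 2.45 Å for O1-C7 was 0.04 Å too long, which counts as a hit. For reference, the finished ring has C9-C3 at 1.50 Å at the product end of the path and O1-C7 at 1.46 Å.

How far have the two new bonds come at the saddle point? A word on definitions is needed here: charges are IAO charges and bond orders are Wiberg bond orders in the IAO basis, at B3LYP-D3(BJ)/def2-SVP. By that measure, C9-C3 has covered 31% of the way to its product bond order at the transition state, and O1-C7 has covered 21% of the way to its product bond order. Over both bonds, the two forming bonds have made 26% of their change in bond order on average. On the position of the saddle point along the way, the blind forecast that the transition state would be early holds: the transition state is early.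

What remains is the height of the climb. Throughout, energies are given in electronic energy with zero-point energy at ωB97M-V/def2-TZVP//B3LYP-D3(BJ)/def2-SVP in the gas phase, unless something else is named, and a barrier is counted from the separated molecules. The ring closure comes with a -44.3 kcal/mol reaction energy in electronic energy with zero-point energy between the separate, relaxed molecules of the two sides at ωB97M-V/def2-TZVP//B3LYP-D3(BJ)/def2-SVP in the gas phase. The computed climb is a barrier of 17.7 kcal/mol in electronic energy with zero-point energy above the separated molecules at ωB97M-V/def2-TZVP//B3LYP-D3(BJ)/def2-SVP in the gas phase. Against that number, the blind forecast of 14.0 kcal/mol for the barrier in electronic energy with zero-point energy above the separated molecules at ωB97M-V/def2-TZVP//B3LYP-D3(BJ)/def2-SVP in the gas phase was 3.7 kcal/mol too low.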